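You have two carbonyl carbons in this drawing, one in a three-membered ring and one bonded to nitrogen and hydrogen: `C1C[C:1]1=[O:2].O=[CH:3][NH2:8]>>C1C[CH:1]1[OH:2].O=[C:3]=[NH:8]`. A carbon-hydrogen bond forms, a hydrogen-oxygen bond forms, a carbon-hydrogen bond breaks, a hydrogen-nitrogen bond breaks, a carbon-nitrogen single bond becomes a double bond and a carbon-oxygen double bond becomes a single bond: this step and the other members of its class, steps that start from two molecules, taken from a public data set and computed anew, share this pattern of bonds. Of a structure only the changing bonds, and which of them have an atom in common, decide on membership; 9 non-hydrogen atoms is the largest member's size. What are the two molecules? The left one is cyclopropanone: C1 is the ketone carbon, bonded to O2 and to the two methylene carbons of the ring. The right one is formamide: C3 bears its own oxygen, H3 and N8, and N8 bears H8 and a second hydrogen. Which hydrogens change partners? H3 passes from C3 to C1, with C1-H3 as a new bond and C3-H3 lost. H8 passes from N8 to O2: O2-H8 forms and N8-H8 breaks. What happens to the heavy-atom bonds? C1-O2 drops to a single bond, and C3-N8 rises to a double bond. Where do the reacting atoms stand at the saddle point? C1, O2, H8, N8, C3 and H3 form a ring of six atoms there. And what is new in the products? In cyclopropanol, C1 now bears a hydrogen and O2 is a hydroxyl oxygen. In isocyanic acid, C3 bears two double bonds, one to oxygen and one to N8. Counted from the separated molecules: electronic energies, gas phase, geometries from B3LYP-D3(BJ)/def2-SVP throughout. +2.1 kcal/mol: by so much this step's barrier moves from M06-2X/def2-TZVP, 32.8 kcal/mol, to ωB97M-V/def2-TZVP, 34.9 kcal/mol. Of its class 47 steps are computed alike: for them that move has a median of +1.3 kcal/mol, and eight of ten lie between +0.7 kcal/mol and +2.2 kcal/mol: this step lies inside that span. Take the barrier at M06-2X/def2-TZVP of a next step computed alike and add the median of its class; the barrier at ωB97M-V/def2-TZVP should lie within 0.9 kcal/mol of that: eight of ten or more of the counted steps lay inside. Left as it stands, this step's 32.8 kcal/mol at M06-2X/def2-TZVP lies 2.1 kcal/mol from its barrier at ωB97M-V/def2-TZVP; the sum with the median, 34.1 kcal/mol, is 0.8 kcal/mol off, within the allowance. This step is itself among the 47 steps counted.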